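Chlorine on one reacting carbon, a cyclobutyl ring on the carbon next to it: `Cl[C:3][CH2:9]C1CCC1>>Cl/[CH:3]=[CH:9]/C1CCC1`. As drawn, from left to right, this step is a 1,2-shift of hydrogen in a singlet carbene.

Left side. C3 is the carbene carbon: as drawn it has two bonds, one to chlorine and one to C9, and it carries no hydrogen. C9 is a methylene carbon with four bonds: to C3, to H9, to a second hydrogen that has no label, and to one carbon of the ring. That ring carbon bears one hydrogen and is bonded to two ring neighbours; the other three ring atoms are methylene carbons, so the ring has four members, all carbon. The molecule is neutral, with no formal charge anywhere in the drawing. Chlorine and the ring stand on different reacting atoms, one each.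

Now the changes. All three lie among H9, C3 and C9, and H9 is the one atom that changes partner. The H9-C9 bond breaks. The H9-C3 bond forms. The C9-C3 bond rises to a double bond. Everything else stays as drawn: the carbon-chlorine bond, the unnamed hydrogen on C9, the bond from C9 to the ring, and the four ring bonds. One molecule goes in and one comes out, with the same atoms on both sides.

New in the product `Cl/[CH:3]=[CH:9]/C1CCC1` is the double bond, drawn with chlorine and the ring on opposite sides of it; C3 now bears chlorine and the former H9, and C9 bears the unnamed hydrogen and the ring.

B3LYP-D3(BJ)/def2-SVP for energies, geometries and harmonic frequencies alike, an ideal gas at 298.15 K and 1 atm; in this class one molecule passes through the saddle point, and barriers count from the reactant at its lowest located minimum. The Gibbs free energy of activation is the electronic barrier plus the changes in zero-point energy and thermal enthalpy, plus the entropy term, which is minus the temperature times the change in entropy. This reaction's barrier: 10.4 kcal/mol in electronic energy, 9.0 kcal/mol in free energy; the correction is -1.4 kcal/mol. Four in five of 117 counted reactions of the class show a correction from -2.6 kcal/mol to -0.8 kcal/mol, median -1.6 kcal/mol; here it lies inside that range. Taking 1.6 kcal/mol off the electronic barrier of each of these reactions gave the one in free energy to within 1.0 kcal/mol in at least four cases in five: the margin to keep. For this reaction the median correction gives 8.8 kcal/mol, the computed barrier 9.0 kcal/mol: a gap of 0.2 kcal/mol, inside the margin.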